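The question is how far along its path the saddle point of the step `Cl[C:8]#[N+:1][O-:3].COC[C:4](C)=[S:7]>>COC[C@@:4]1(C)[O:3][N:1]=[C:8](Cl)[S:7]1` lies, and where that places the step among others of its class.

The structures come first. C8, the carbon of the nitrile oxide `[O-:3][N+:1]#[C:8]Cl`, bears a chlorine atom, and its other bond runs to N1, drawn as a triple bond. N1 carries a formal positive charge and O3, the terminal oxygen on N1, a formal negative charge, so the molecule is neutral overall. C4, the carbon of the thiocarbonyl group in `COC[C:4](C)=[S:7]`, bears a methyl group and a methoxymethyl group, and it is joined to S7 by a double bond. The ether oxygen of the methoxymethyl group stands two bonds away from C4, with a methylene group between them, and it is no reacting atom. None of the five reacting atoms carries a hydrogen.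

The step drawn here, read from left to right, is a 1,3-dipolar cycloaddition of a nitrile oxide to a thiocarbonyl group.

C8, N1 and O3 come from the one partner, C4 and S7 from the other. Two bonds form: C8-S7 forms between the chlorine-bearing carbon and the sulfur, and O3-C4 forms between the oxygen and the carbon with the methyl and methoxymethyl groups. Within the partners, C8-N1 drops to a double bond and S7-C4 drops to a single bond. O3-N1 is drawn as a single bond on both sides of the arrow.

The product `COC[C@@:4]1(C)[O:3][N:1]=[C:8](Cl)[S:7]1` is drawn with no formal charges. It holds a five-membered ring, made up of O3, N1, C8, S7 and C4 in that sequence, with O3 joined to C4 to close it. In this ring, S7 stands between C8 and C4, and O3 stands between N1 and C4. C8 keeps its chlorine atom. C4 keeps its methyl and methoxymethyl groups and now bears O3 and S7 as well, four different groups, and the product is drawn with one configuration at this carbon.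

At the saddle point, the reacting atoms form a ring of five atoms.

At B3LYP-D3(BJ)/def2-SVP in the gas phase: electronic energies, counted from the complex of the two partners; a bond's progress is the share made of its change in Wiberg bond order between the path's two ends. The step has a barrier of 4.8 kcal/mol and a reaction energy of -41.6 kcal/mol. The saddle point has C8-S7 at 2.56 Å (bond order 0.20) and O3-C4 at 2.43 Å (bond order 0.16). There the two forming bonds have come 18% of their way on the mean; in its class, 64 steps computed alike, the median is 23% and eight of ten lie between 18% and 24%: this step lies at the lower edge of that span, within a point of its end. Cut in two at their median reaction energy, -35.4 kcal/mol, these steps part so: the more downhill half has its saddle points at a median of 20%, the other half at 24%: in this class the bonds have come less far at the saddle points of the more downhill steps; this step is of the more downhill half. Three classes, computed alike and ordered by their median reaction energies, each with that median and, behind it, the median of how far the bonds have come at its saddle points: this step's own class, 64 steps: -35.4 kcal/mol, 23%; 165 steps of the kind a [3,3]-sigmatropic rearrangement of an allylic cyanate or thiocyanate to an isocyanate or isothiocyanate: -29.7 kcal/mol, 38%; 58 steps of the kind a 1,3-dipolar cycloaddition of a diazo compound to a carbonyl group: -9.7 kcal/mol, 43%. A next step of this step's class has 5 points to allow for around the class's median: eight of ten or more of its steps keep within that; less far the more downhill that next step is. For steps of this kind the more reliable ωB97M-V/def2-TZVP puts the reaction energy about 10 kcal/mol lower than B3LYP-D3(BJ)/def2-SVP does, which would make it about -52 kcal/mol for this step. At ωB97M-V/def2-TZVP the median reaction energy for this step's class would be about -45 kcal/mol in place of -35.4 kcal/mol.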